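Read across `CC(C)(C)[C@@H:4]1[CH2:9][c:8]2[cH:11][cH:5][cH:6][cH:2][c:1]21>>CC(C)(C)/[CH:4]=[c:1]1/[c:8](=[CH2:9])[cH:11][cH:5][cH:6][cH:2]1`, C4-C9 has to be broken, while C4-C1 and C8-C9 have to be made into double bonds. As drawn, from left to right, this step is an electrocyclic ring opening of a cyclobutene. The reactant is a benzocyclobutene: a benzene ring carrying a fused four-membered ring. The benzene ring consists of C1, C2, C6, C5, C11 and C8. The four-membered ring consists of C1, C8, C9 and C4, and it shares the C8-C1 bond with the benzene ring. C9 is a methylene carbon bonded to C8 and C4. C4 is a stereocentre bearing one hydrogen and a tert-butyl group, and it is bonded to C1 and C9. C2, C5, C6 and C11 each bear one hydrogen, and C1 and C8 bear none. C4-C9 lies opposite the shared C8-C1 bond in the four-membered ring, so its breaking opens that ring. C4-C1 rises to a double bond, and C8-C9 rises to a double bond. C8-C1 drops to a single bond. Inside the six-membered ring, C2-C1, C8-C11 and C5-C6 drop to single bonds, while C11-C5 and C6-C2 rise to double bonds. The product is a six-membered ring with two exocyclic double bonds on neighbouring carbons: C1 now bears C4, and C8 bears the methylene end C9. C4 keeps its hydrogen and the tert-butyl group, which is drawn on the side of C2 across the C4-C1 double bond, opposite C8. Both barriers are electronic energies in the gas phase, counted from the reactant at its lowest located minimum, on geometries from B3LYP-D3(BJ)/def2-SVP. From M06-2X/def2-TZVP to ωB97M-V/def2-TZVP this step's barrier goes from 44.5 kcal/mol to 45.6 kcal/mol: by +1.1 kcal/mol. The 208 steps of its class computed alike show +0.3 kcal/mol in the median for that change, eight of ten between 0.0 kcal/mol and +0.9 kcal/mol: this step lies over the upper end of that span. Between M06-2X/def2-TZVP and ωB97M-V/def2-TZVP the class's median move is small, +0.3 kcal/mol: on a next step of this class computed alike it is the allowance that counts: 0.6 kcal/mol around the barrier at M06-2X/def2-TZVP with the median added, as in eight of ten or more of these steps. This step's own sum, 44.8 kcal/mol, misses its barrier at ωB97M-V/def2-TZVP by 0.8 kcal/mol: more than the allowance.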